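`C1CC[CH:2]=[N+:9]([O-:7])C1.C/[CH:3]=[CH:8]\CC#N`

C2-C3 and O7-C8 are the two bonds I have to make, and I read them off this drawing: `C1CC[CH:2]=[N+:9]([O-:7])C1.C/[CH:3]=[CH:8]\CC#N>>C[C@H:3]1[C@@H:2]2CCCC[N:9]2[O:7][C@H:8]1CC#N`. No bond breaks outright. C2-N9 drops to a single bond. C3-C8 drops to a single bond. As drawn, from left to right, this step is a 1,3-dipolar cycloaddition of a nitrone to an alkene.

Now the partners, one at a time. `[O-:7][N+:9]1=[CH:2]CCCC1` is a six-membered ring with one nitrogen in it. N9 carries the positive formal charge and O7 the negative one. C2 is the ring carbon doubly bonded to N9. `C/[CH:3]=[CH:8]\CC#N` is an open chain. C3 carries the methyl group. C8 carries a methylene end with the cyano group on it. The product `C[C@@H:3]1[C@H:8](CC#N)[O:7][N:9]2CCCC[C@@H:2]12` has a ring through C2, C3, C8, O7 and N9. So C2 ends up joined to C3, and O7 ends up joined to C8.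

That gives me one saddle point to study. The transition state is exo. It was optimised at B3LYP-D3(BJ)/def2-SVP, and so were the minima on both sides. Every other level I use is a single point on those structures. Three questions stand open. How high is the barrier? How far does it differ from level to level? What reaction energy does each level give?

The level is B3LYP-D3(BJ)/def2-SVP in the gas phase, the energies are given in electronic energy and a barrier is counted from the separated molecules, unless something else is named. I take the shifts before the barriers.

I begin with a change of basis set alone. Set against B3LYP-D3(BJ)/def2-SVP, B3LYP-D3(BJ)/def2-TZVP//B3LYP-D3(BJ)/def2-SVP raises the barrier, counted from the separated molecules, by 5.6 kcal/mol; both barriers are in electronic energy in the gas phase. Next I keep the basis set of the geometry's level and take a new functional name. Set against B3LYP-D3(BJ)/def2-SVP, ωB97X-D/def2-SVP//B3LYP-D3(BJ)/def2-SVP raises the barrier, counted from the separated molecules, by 2.1 kcal/mol; both barriers are in electronic energy in the gas phase. Then I go to a related name, on the basis set of my opening shift. Set against B3LYP-D3(BJ)/def2-SVP, ωB97M-V/def2-TZVP//B3LYP-D3(BJ)/def2-SVP raises the barrier, counted from the separated molecules, by 5.1 kcal/mol; both barriers are in electronic energy in the gas phase. One level is left. Set against B3LYP-D3(BJ)/def2-SVP, PBE0-D3(BJ)/def2-SVP//B3LYP-D3(BJ)/def2-SVP moves the barrier, counted from the separated molecules, by 1.0 kcal/mol: the two values count as about the same; both barriers are in electronic energy in the gas phase.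

Now the barriers themselves, in the same order. The saddle point starts me off with a 2.1 kcal/mol barrier at B3LYP-D3(BJ)/def2-SVP in the gas phase, in electronic energy, above the separated molecules. With the basis set changed, the calculation gives a 7.7 kcal/mol barrier at B3LYP-D3(BJ)/def2-TZVP//B3LYP-D3(BJ)/def2-SVP in the gas phase, in electronic energy, above the separated molecules. Next in line I write down a 4.2 kcal/mol barrier at ωB97X-D/def2-SVP//B3LYP-D3(BJ)/def2-SVP in the gas phase, in electronic energy, above the separated molecules. Then comes a 7.2 kcal/mol barrier at ωB97M-V/def2-TZVP//B3LYP-D3(BJ)/def2-SVP in the gas phase, in electronic energy, above the separated molecules. The remaining level carries a 1.1 kcal/mol barrier at PBE0-D3(BJ)/def2-SVP//B3LYP-D3(BJ)/def2-SVP in the gas phase, in electronic energy, above the separated molecules. The same saddle point also carries a 12.7 kcal/mol barrier at PBE0-D3(BJ)/def2-SVP//B3LYP-D3(BJ)/def2-SVP in the gas phase, in electronic energy, above the complex of the two partners. The depth of the complex is no sharp number here: in a double-zeta basis close partners borrow each other's basis functions, and that lowers both the complex and the transition state by a few kcal/mol against the separated molecules.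

That leaves the last question, the two ends of the path. I keep the same order of levels here too. I begin my notes with a reaction energy of -34.0 kcal/mol at B3LYP-D3(BJ)/def2-SVP in the gas phase, in electronic energy, between the separate, relaxed molecules of the two sides. The change of basis set brings a reaction energy of -26.4 kcal/mol at B3LYP-D3(BJ)/def2-TZVP//B3LYP-D3(BJ)/def2-SVP in the gas phase, in electronic energy, between the separate, relaxed molecules of the two sides. The next entry is a reaction energy of -40.7 kcal/mol at ωB97X-D/def2-SVP//B3LYP-D3(BJ)/def2-SVP in the gas phase, in electronic energy, between the separate, relaxed molecules of the two sides. Then I enter a reaction energy of -38.2 kcal/mol at ωB97M-V/def2-TZVP//B3LYP-D3(BJ)/def2-SVP in the gas phase, in electronic energy, between the separate, relaxed molecules of the two sides. My list closes with a reaction energy of -40.6 kcal/mol at PBE0-D3(BJ)/def2-SVP//B3LYP-D3(BJ)/def2-SVP in the gas phase, in electronic energy, between the separate, relaxed molecules of the two sides.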